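The bonds to be made and broken carry their atom labels in the reaction as drawn: `C[NH:9][C:2]#N.NC[N:7]=[CH2:1]>>C[NH:9][CH2:1][N:7](CN)[C:2]#N`. In this step, as in every member of its class, two carbon-nitrogen bonds form, a carbon-nitrogen bond breaks and a carbon-nitrogen double bond becomes a single bond; the members are steps that start from two molecules, all from a public data set and recomputed here. The sorting looks at the changing bonds and at which of them share an atom, at nothing beyond in the molecules; the members hold up to 10 non-hydrogen atoms.

One molecule is methylcyanamide. Its N9 bears a methyl group and one hydrogen, and its third bond goes to C2, the carbon of the cyano group, which ends in a triple bond to a nitrogen that carries no label. The other molecule is an imine. Its C1 is a methylene end with two hydrogens and a double bond to N7. The imine nitrogen N7 has no hydrogen; its remaining bond goes to an aminomethyl group. Neither molecule carries a formal charge.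

In this step the methylene carbon C1 takes N9 as a new partner: C1-N9 forms. N9-C2 breaks, which parts the cyano group from the cyanamide nitrogen, and N7-C2 forms, which places that group on the imine nitrogen. C1-N7 drops to a single bond. All atoms of both molecules end up in one product, with nothing split off. In it, C1 is a methylene link between N9 and N7, N9 bears the methyl group, its hydrogen and C1, and N7 bears three carbons: C1, C2 and that of the aminomethyl group.

In this class two molecules meet at the saddle point; its barriers here are measured from the separated molecules, at B3LYP-D3(BJ)/def2-SVP, gas phase, on that level's own geometries and harmonic frequencies. A barrier with zero-point energy is the electronic barrier plus the change in the energy that vibrations retain at absolute zero. The electronic barrier of this step, 43.8 kcal/mol, becomes 45.3 kcal/mol with zero-point energy: the correction amounts to +1.5 kcal/mol. 102 steps counted for the class: a median correction of +1.2 kcal/mol, four in five between +0.1 kcal/mol and +1.9 kcal/mol; this step's correction lies inside that range. The rule to carry over: electronic barrier plus 1.2 kcal/mol gives the barrier with zero-point energy, within 1.1 kcal/mol for at least four in five counted steps. Applied here the rule yields 45.0 kcal/mol, the calculation 45.3 kcal/mol; that leaves 0.3 kcal/mol, which is inside the margin.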